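In `C[O:9][C@H:1](N)[CH2:8][OH:2]>>C[O:9][CH2:8][C@H:1](N)[OH:2]`, the methine carbon C1 bears a methoxy group through O9, an amino group and one hydrogen, and the adjacent methylene carbon C8 bears a hydroxyl group through O2. The class of this step gathers steps that start from one molecule, drawn from two public data sets and recomputed alike, in each of which, as here, two carbon-oxygen bonds form and two carbon-oxygen bonds break. In the steps of one class the same bonds change and the same ones share an atom; the members have at most 9 non-hydrogen atoms. As a molecule, the reactant is a methyl ether at C1 and a primary alcohol at C8, and C1 is a stereocentre carrying four different substituents. Four bonds change in this one step, all of them among these two carbons and two oxygens. C1-O9 breaks, which takes the methoxy oxygen off C1, and C8-O2 breaks, which takes the hydroxyl oxygen off C8. C1-O2 forms and C8-O9 forms, so each oxygen ends on the carbon that did not hold it in the reactant. At the saddle point, the reacting atoms C1, O2, C8 and O9 form a ring of four atoms. In the product `C[O:9][CH2:8][C@H:1](N)[OH:2]`, C1 now bears the hydroxyl group through O2 next to its amino group, and C8 now bears the methoxy group through O9. Electronic energies in the gas phase, barriers from the minimum at the reactant end of the path; both levels on geometries from B3LYP-D3(BJ)/def2-SVP. The barrier of this step: 76.4 kcal/mol at B3LYP-D3(BJ)/def2-SVP; 78.3 kcal/mol at ωB97M-V/def2-TZVP; the move, +1.9 kcal/mol. The 127 steps of its class computed alike show +3.4 kcal/mol in the median for that change, eight of ten between +0.9 kcal/mol and +5.3 kcal/mol: this step lies inside that span. Add the class's median to a barrier at B3LYP-D3(BJ)/def2-SVP: in eight of ten or more of these steps the sum lay within 2.5 kcal/mol of the barrier at ωB97M-V/def2-TZVP; on a next step of the class allow for as much. Taken as it is, this step's barrier at B3LYP-D3(BJ)/def2-SVP misses the one at ωB97M-V/def2-TZVP by 1.9 kcal/mol; with the median added it reads 79.8 kcal/mol and misses by 1.5 kcal/mol: within the allowance. This step belongs to the 127 steps counted.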